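The forecaster could see the two drawn structures, the list of bonds that change, and the level and medium of the calculation; no energy, no length and no bond order was available to it. The reactant `CC([CH3:2])(N)[CH:7]=[O:9]` is an aldehyde whose formyl carbon C7 stands on a quaternary carbon. That carbon also bears an amino group and two methyl groups, one of them C2 with its hydrogen H2. The product `CC1(N)[CH2:2][CH:7]1[OH:9]` is a three-membered carbon ring with a hydroxyl group on C7. With labels the step reads `CC(N)([CH:7]=[O:9])[CH3:2]>>CC1(N)[CH:7]([OH:9])[CH2:2]1`. C2-H2 breaks, O9-H2 forms, C2-C7 closes the ring, and C7-O9 drops to a single bond. The hydrogen travels from the methyl carbon to the carbonyl oxygen within the same step.

The forecaster reasoned that a cyclic arrangement of so few reacting atoms would be costly. It expected poor orbital overlap throughout, since the new carbon-carbon bond would form almost perpendicular to the migrating hydrogen. The forecaster judged the methyl hydrogen to be unactivated, with no acidifying group on its carbon. It thought that the amino group would be too remote from the changing bonds to help, and that the second methyl group would be a spectator. The closing small ring was expected to add a further cost, part of it already borne at the saddle point. The forecaster concluded that the barrier should exceed that of an uncatalysed keto-enol type hydrogen shift. As to the look of the saddle point, the forecaster assumed that the cyclopropanol would lie above the open aldehyde in energy. The forecaster inferred from this a late transition state that would look like the ring-closed alcohol. The carbon-carbon distance should therefore be well contracted, and the oxygen-hydrogen bond was expected to be substantially formed though still elongated.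

The optimised saddle point has the reacting atoms C2, H2, O9 and C7 in a ring of four atoms, and it shows a single imaginary frequency of 2113i cm-1. In that mode C2-H2 makes up 50% of the stretching of the three forming and breaking bonds in the imaginary mode, O9-H2 makes up 49% of the stretching of the three forming and breaking bonds in the imaginary mode and C2-C7 makes up 0% of the stretching of the three forming and breaking bonds in the imaginary mode. The ring-closing contact comes out as C2-C7 measuring 1.72 Å at the transition state, against C2-C7 measuring 1.52 Å at the product end of the path. The blind forecast of 2.05 Å for C2-C7 at the transition state came out 0.33 Å too long. For the hydrogen in flight the structure has O9-H2 measuring 1.36 Å, to be set beside O9-H2 measuring 0.97 Å at the product end of the path. On this distance, the blind forecast of 1.25 Å for O9-H2 at the transition state came out 0.11 Å too short, which counts as a hit. The bond that the hydrogen leaves appears as C2-H2 measuring 1.43 Å; it began as C2-H2 measuring 1.10 Å at the reactant end of the path.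

The height of the saddle point is the next question, and it needs a convention: energies are given in electronic energy at M06-2X/def2-TZVP//B3LYP-D3(BJ)/def2-SVP in the gas phase, unless something else is named, and a barrier is counted from the minimum at the reactant end of the path. The two end points of the path are separated by a 17.5 kcal/mol reaction energy in electronic energy between the minima at the two ends of the path at M06-2X/def2-TZVP//B3LYP-D3(BJ)/def2-SVP in the gas phase. Across the three methods, on the geometries optimised at B3LYP-D3(BJ)/def2-SVP, the saddle point's and those of the minima on both sides, the barrier in electronic energy above the minimum at the reactant end of the path in the gas phase comes to 89.5 kcal/mol at B3LYP-D3(BJ)/def2-SVP, 87.6 kcal/mol at ωB97M-V/def2-TZVP and 85.7 kcal/mol at M06-2X/def2-TZVP. The blind forecast of 72.0 kcal/mol for the barrier in electronic energy above the minimum at the reactant end of the path at M06-2X/def2-TZVP//B3LYP-D3(BJ)/def2-SVP in the gas phase came out 13.7 kcal/mol too low.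

How far each bond has come is read from the bond orders; bond orders are Wiberg bond orders in the IAO basis and charges are IAO charges, at B3LYP-D3(BJ)/def2-SVP. The analysis finds C2-C7 with a bond order of 0.53 at the transition state and C7-O9 with a bond order of 1.12. In terms of progress, C2-H2 has made 69% of its change in bond order, C2-C7 has made 55% of its change in bond order and O9-H2 has made 29% of its change in bond order. For the two bonds to the hydrogen, C2-H2 is further along than O9-H2 at the transition state. The migrating hydrogen carries a charge of 0.13 e on H2 at the reactant end of the path and a charge of 0.38 e on H2 at the transition state. The oxygen that receives it carries a charge of -0.38 e on O9 at the reactant end of the path and a charge of -0.66 e on O9 at the transition state. Over the whole set, on average the three forming and breaking bonds stand at 51% of their change in bond order, and the same analysis assigns a synchronicity of 0.78 at the transition state. Regarding the place of the saddle point on the path, the blind forecast that the transition state would be late does not hold: this is a central transition state.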